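The hydroxymethyl member is drawn as `c1ccc([N-:7][N+:9]#[CH:4])cc1.C[C:6]#[C:1]CO>>C[c:6]1[n:7](-c2ccccc2)[n:9][cH:4][c:1]1CO`, and the bromo member as `c1ccc([N-:7][N+:9]#[CH:4])cc1.C[C:6]#[C:1]Br>>C[c:6]1[n:7](-c2ccccc2)[n:9][cH:4][c:1]1Br`. As drawn, from left to right, either reaction is a 1,3-dipolar cycloaddition of a nitrile imine to an alkyne. The single change between the two structures sits on C1 of the alkyne: the hydroxymethyl member has a hydroxymethyl group on this atom, the bromo member a bromine atom. The rest of the drawing is common to both. The nitrile imine `c1ccc([N-:7][N+:9]#[CH:4])cc1` is a chain of C4, N9 and N7: C4 bears one hydrogen and is triply bonded to N9, which carries the formal positive charge, while N7 carries the formal negative charge and the phenyl ring. The alkynes are `C[C:6]#[C:1]CO` and `C[C:6]#[C:1]Br`; in each, C1 and C6 share the triple bond, and C6 bears a methyl group. In both reactions two bonds form, C4-C1 and N7-C6, and no bond breaks as drawn. The changed group stands directly on C1, an atom that gains a bond. The products are `C[c:6]1[c:1](CO)[cH:4][n:9][n:7]1-c1ccccc1` and `C[c:6]1[c:1](Br)[cH:4][n:9][n:7]1-c1ccccc1`, pyrazoles whose five-membered ring runs N7, N9, C4, C1, C6, with the phenyl ring on N7, the methyl group on C6, hydrogen on C4 and the changed group on C1. No structure is optimised anew for the other kind of energy: geometries and harmonic frequencies are those of B3LYP-D3(BJ)/def2-SVP; a gap is called only where it is larger than 1.0 kcal/mol; the zero of both barriers is the separated molecules; the numbers compared are barriers at B3LYP-D3(BJ)/def2-SVP in the gas phase; a free energy here means 298.15 K and an ideal gas at 1 atm for every molecule; from two separated molecules a barrier in free energy also counts the free motion that is lost when the two move as one at the saddle point, which the electronic energy leaves out. For the hydroxymethyl member the barrier in electronic energy is 4.8 kcal/mol, for the bromo member it is 5.7 kcal/mol; at 0.9 kcal/mol apart the two are too close to call. In free energy the barrier is 18.9 kcal/mol for the hydroxymethyl member and 17.2 kcal/mol for the bromo member: the bromo member has the lower barrier, by 1.7 kcal/mol. The change from electronic energy to free energy moves the hydroxymethyl member's barrier by +14.1 kcal/mol and the bromo member's by +11.5 kcal/mol; the bromo member's barrier less the hydroxymethyl member's makes a gap of +0.9 kcal/mol before the change and of -1.7 kcal/mol after, a move of 2.6 kcal/mol. For the 107 pairs counted in this class, which 111 reactions make up, barriers move by 12.0 kcal/mol in the median, gaps by 0.4 kcal/mol, each taken without its sign; in eight of ten pairs the gap moves by 0.8 kcal/mol at most; taken over the 50 pairs whose gap is called in electronic energy: the same order in free energy in 39, the other order in none, too close to call in 11; this pair is one of those counted. As for a further pair of this class, the gap in free energy is usually found within 0.8 kcal/mol of the gap in electronic energy; the barriers themselves move at least twice as far: 12.0 kcal/mol in the median against 0.4 kcal/mol; none of these numbers says how accurate the harmonic treatment is. For this pair the gap's move is 2.6 kcal/mol: beyond the 0.8 kcal/mol that covers eight cases of ten; and an order that cannot be called in electronic energy is called in free energy: the lower barrier is the bromo member's.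

How often such an estimate holds was counted on some computed cases of the class; for further cases it may hold less often.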